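The substrate `CC[CH:4](CC)[Br:7]` carries its bromine, Br7, on C4, the middle carbon of a chain of five carbons. C4 holds one hydrogen and two ethyl groups, so the reacting carbon is secondary and its two carbon substituents are alike. The partner is a free bromide ion, `[Br-:9]`, with a full negative formal charge and nothing bonded to it. The products are `CC[CH:4](CC)[Br:9]` and `[Br-:7]`. Read without the labels, they are the same two species as the reactants: a bromide enters, a bromide departs, and the carbon skeleton stays as drawn. Only two bonds are involved. Br9-C4 forms, and C4-Br7 breaks. The whole reaction is `[Br-:9].CC[CH:4](CC)[Br:7]>>CC[CH:4](CC)[Br:9].[Br-:7]`.

The drawn structures leave several things open. How high is the energy at the top of the path? Where on the path does the top lie? Do the two bonds at C4 change together, or one after the other? What do the two bromine-carbon distances look like near each end of the path?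

Two conventions are needed to follow the path. For the bonding, by bond order is meant the Wiberg bond order in the IAO basis. For the energies, barriers are counted from the complex of the two partners; the geometries were optimised in that medium too; unless something else is named they are given in electronic energy, in a conductor-like polarizable continuum model of acetonitrile, at B3LYP-D3(BJ)/ma-def2-SVP (with p functions on hydrogen).

The path is followed from the reactant end. The things to look at in the molecule are the two contacts of C4, one to the bromine that it holds in the drawn reactant and one to the incoming ion. In the calculation, at 25% of the stretch of the path in which the bonds change the electronic energy at B3LYP-D3(BJ)/ma-def2-SVP (with p functions on hydrogen) in a conductor-like polarizable continuum model of acetonitrile is 12.4 kcal/mol above the complex of the two partners, with Br9-C4 at 3.09 Å (bond order 0.08), C4-Br7 at 2.50 Å (0.59).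

The next thing to look for is the top of the path and its place between the two ends. According to the computed path, the transition state lies at 50% of the stretch of the path in which the bonds change. Both bromine atoms are again the atoms to watch, now at the saddle point itself: at 50% of the stretch of the path in which the bonds change the electronic energy at B3LYP-D3(BJ)/ma-def2-SVP (with p functions on hydrogen) in a conductor-like polarizable continuum model of acetonitrile is 15.8 kcal/mol above the complex of the two partners, with Br9-C4 at 2.81 Å (bond order 0.28), C4-Br7 at 2.81 Å (0.28). The climb to this point from the starting complex is a barrier in electronic energy above the complex of the two partners at B3LYP-D3(BJ)/ma-def2-SVP (with p functions on hydrogen) in a conductor-like polarizable continuum model of acetonitrile that comes to 15.8 kcal/mol. On the same geometries, the second level of theory gives a barrier in electronic energy above the complex of the two partners at ωB97M-V/def2-TZVP//B3LYP-D3(BJ)/ma-def2-SVP (with p functions on hydrogen) in a conductor-like polarizable continuum model of acetonitrile that comes to 20.4 kcal/mol.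

How is the change shared between the two bonds over the whole path? Each bond can be followed by the place at which its own change is at its midpoint. For the bond to the departing bromine, C4-Br7 reaches half of its change at 37% of the stretch of the path in which the bonds change. For the bond to the entering bromine, Br9-C4 reaches half of its change at 63% of that stretch. As for the sequence, along the path Br9-C4 lags behind C4-Br7. On the question of separate phases, the path runs in one stage.

What remains is the product end. There Br9 is the bromine that the drawn product holds on C4, and Br7 is the ion that is set free. The two distances and bond orders at C4 are once again what to read, with the energy beside them: at 97% of the stretch of the path in which the bonds change the electronic energy at B3LYP-D3(BJ)/ma-def2-SVP (with p functions on hydrogen) in a conductor-like polarizable continuum model of acetonitrile is 5.9 kcal/mol above the complex of the two partners, with Br9-C4 at 2.22 Å (bond order 0.80), C4-Br7 at 3.32 Å (0.02).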